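Notes to self on the cycloaddition of `C/[CH:3]=[CH:9]/[CH:6]=[CH:1]/OC` with `O=C/[CH:5]=[CH:8]/Cl`, exo path, giving `CO[C@H]1C=C[C@@H](C)[C@H](C=O)[C@H]1Cl`.

Start with what sits where. In the diene, C1 carries the methoxy group and C3 carries a methyl group; C6 and C9 are the inner carbons. In the other partner, C5 carries the aldehyde group and C8 carries the chlorine. Two bonds form, C3-C5 and C1-C8, so the reacting atoms close a ring of six. C3-C9, C6-C1 and C5-C8 each drop to a single bond, and C9-C6 rises to a double bond. The product is a cyclohexene with four neighbouring substituted carbons: methoxy, chlorine, aldehyde, methyl.

What would one expect with no numbers at hand? The forecaster reasoned that the methoxy group pushes electron density into the diene while the aldehyde group pulls it out of the other partner. It mistakenly reasoned that the given pairing of ends suits this push and pull, which in fact favours joining the nucleophilic C3 to the electrophilic C8, and concluded that this supposed match should bring the barrier down against an unsubstituted case. The forecaster thought that substituents on both diene ends would take back part of that help. It also expected the exo arrangement to cost something. For the reaction energy, the forecaster argued that trading two pi bonds for two sigma bonds should release a lot of energy, and that the lost conjugation of both partners would trim the release.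

Now the numbers. Convention for these notes: energies are given in electronic energy at ωB97M-V/def2-TZVP//B3LYP-D3(BJ)/def2-SVP in the gas phase, unless something else is named, and a barrier is counted from the separated molecules. On that footing the saddle point has a barrier in electronic energy above the separated molecules at ωB97M-V/def2-TZVP//B3LYP-D3(BJ)/def2-SVP in the gas phase that comes to 18.9 kcal/mol. On the height of the climb: the blind forecast of 17.5 kcal/mol for the barrier in electronic energy above the separated molecules at ωB97M-V/def2-TZVP//B3LYP-D3(BJ)/def2-SVP in the gas phase lies 1.4 kcal/mol under the calculated value and counts as a hit. The product side comes out with a -39.4 kcal/mol reaction energy in electronic energy between the separate, relaxed molecules of the two sides at ωB97M-V/def2-TZVP//B3LYP-D3(BJ)/def2-SVP in the gas phase. The blind forecast of -36.0 kcal/mol for the reaction energy in electronic energy between the separate, relaxed molecules of the two sides at ωB97M-V/def2-TZVP//B3LYP-D3(BJ)/def2-SVP in the gas phase lies 3.4 kcal/mol over the calculated value.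

Next question: from where do I count? The two partners can form a complex, and that zero gives a barrier in electronic energy above the complex of the two partners at ωB97M-V/def2-TZVP//B3LYP-D3(BJ)/def2-SVP in the gas phase that comes to 20.3 kcal/mol. At the geometry's own level, counted from the complex of the two partners the barrier in electronic energy at B3LYP-D3(BJ)/def2-SVP in the gas phase is 4.5 kcal/mol higher than counted from the separated molecules. One caution: in a basis of this size each partner borrows the other's basis functions once the two are close, which lowers the complex and the transition state by a few kcal/mol against the separated molecules (basis-set superposition).

Then the level of theory, same geometries throughout: the barrier in electronic energy above the separated molecules in the gas phase, always with the saddle point and the minima on both sides as optimised at B3LYP-D3(BJ)/def2-SVP, comes to 12.3 kcal/mol at B3LYP-D3(BJ)/def2-SVP, 10.6 kcal/mol at PBE0-D3(BJ)/def2-SVP, 20.8 kcal/mol at ωB97X-D/def2-TZVP and 18.9 kcal/mol at ωB97M-V/def2-TZVP. As shifts against the geometry's own level, going from B3LYP-D3(BJ)/def2-SVP to PBE0-D3(BJ)/def2-SVP//B3LYP-D3(BJ)/def2-SVP, in electronic energy in the gas phase, lowers the barrier, counted from the separated molecules, by 1.7 kcal/mol. For the other one, going from B3LYP-D3(BJ)/def2-SVP to ωB97X-D/def2-TZVP//B3LYP-D3(BJ)/def2-SVP, in electronic energy in the gas phase, raises the barrier, counted from the separated molecules, by 8.5 kcal/mol.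

Solvent models come at the end. For acetonitrile, going from the gas phase to a conductor-like polarizable continuum model of acetonitrile at B3LYP-D3(BJ)/def2-SVP, in electronic energy, raises the barrier, counted from the separated molecules, by 1.3 kcal/mol, and going from the gas phase to the SMD (solvation model based on density) continuum model of acetonitrile at B3LYP-D3(BJ)/def2-SVP, in electronic energy, raises the barrier, counted from the separated molecules, by 1.4 kcal/mol. For toluene, going from the gas phase to a conductor-like polarizable continuum model of toluene at B3LYP-D3(BJ)/def2-SVP, in electronic energy, moves the barrier, counted from the separated molecules, by 0.7 kcal/mol, which counts as about the same, and going from the gas phase to the SMD (solvation model based on density) continuum model of toluene at B3LYP-D3(BJ)/def2-SVP, in electronic energy, raises the barrier, counted from the separated molecules, by 1.2 kcal/mol.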